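I start with what is drawn. The dipole `Cl[C:3]#[N+:6][O-:9]` has chlorine on C3, then N6, then O9 with the negative formal charge. The quinone `O=C1C=CC(=O)[CH:5]=[C:1]1F` carries fluorine on C1 and a hydrogen on C5. Each of these two carbons sits next to a carbonyl group. C3-C5 forms and O9-C1 forms, so a five-membered ring is fused onto the six-membered one in `O=C1C=CC(=O)[C@]2(F)ON=C(Cl)[C@H]12`. At the transition state the reacting atoms form a ring of five atoms.

How high is the climb? The forecaster reasoned that two carbonyl groups beside the attacked double bond would make it a ready acceptor for the carbon end of the dipole, but was probably mistaken to cast that end as the donor, since the nucleophilic end of a nitrile oxide is the oxygen. It thought the fluorine would help further, while the chlorine should weaken the push of the dipole slightly. The barrier was therefore expected on the low side for this class. For the reaction energy the forecaster argued that trading two pi bonds for two sigma bonds and losing the charge separation should release much energy, and that the lost conjugation of the quinone would take some of it back.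

I need a convention now: what follows is electronic energy at ωB97M-V/def2-TZVP on geometries from B3LYP-D3(BJ)/def2-SVP in the gas phase wherever nothing else is named, with each barrier counted from the separated molecules. For the saddle point I get a barrier in electronic energy above the separated molecules at ωB97M-V/def2-TZVP//B3LYP-D3(BJ)/def2-SVP in the gas phase that comes to 6.8 kcal/mol. The blind forecast of 9.0 kcal/mol for the barrier in electronic energy above the separated molecules at ωB97M-V/def2-TZVP//B3LYP-D3(BJ)/def2-SVP in the gas phase was 2.2 kcal/mol too high. Across the whole step there is a reaction energy of -56.8 kcal/mol in electronic energy between the separate, relaxed molecules of the two sides at ωB97M-V/def2-TZVP//B3LYP-D3(BJ)/def2-SVP in the gas phase. On that quantity, the blind forecast of -45.0 kcal/mol for the reaction energy in electronic energy between the separate, relaxed molecules of the two sides at ωB97M-V/def2-TZVP//B3LYP-D3(BJ)/def2-SVP in the gas phase was 11.8 kcal/mol too high.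

Next I change the kind of energy. With vibrations in, going from electronic energy to electronic energy with zero-point energy at B3LYP-D3(BJ)/def2-SVP in the gas phase moves the barrier, counted from the separated molecules, by 0.6 kcal/mol, which counts as about the same. One step on, going from electronic energy to enthalpy at B3LYP-D3(BJ)/def2-SVP in the gas phase moves the barrier, counted from the separated molecules, by 0.2 kcal/mol, which counts as about the same. Then the free energy: the same saddle point shows a barrier in free energy (harmonic, 1 atm) above the separated molecules at ωB97M-V/def2-TZVP//B3LYP-D3(BJ)/def2-SVP in the gas phase that comes to 21.5 kcal/mol. Soft vibrations can be handled differently. After Grimme, the entropy of each vibration lies between that of a harmonic oscillator and that of a free rotor, closer to the rotor the softer the vibration, while zero-point energy and enthalpy stay harmonic. This treatment yields a barrier in free energy (low modes after Grimme, 1 atm) above the separated molecules at ωB97M-V/def2-TZVP//B3LYP-D3(BJ)/def2-SVP in the gas phase that comes to 20.5 kcal/mol. Changing the standard state as well leaves a barrier in free energy (low modes after Grimme, 1 M) above the separated molecules at ωB97M-V/def2-TZVP//B3LYP-D3(BJ)/def2-SVP in the gas phase that comes to 18.6 kcal/mol.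

Last, I move the zero. The two partners form a complex, and from there the calculation has a barrier in electronic energy above the complex of the two partners at ωB97M-V/def2-TZVP//B3LYP-D3(BJ)/def2-SVP in the gas phase that comes to 12.8 kcal/mol.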